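Which bonds do I have to make and break in `C/[CH:1]=[CH:10]\c1cccc(C#N)c1.C[C:8](=[O:4])[O:3][OH:9]>>C[C@H:1]1[C@@H:10](c2cccc(C#N)c2)[O:9]1.C[C:8]([OH:4])=[O:3]`? C1-O9, C10-O9 and H9-O4 form. O9-H9 and O9-O3 break. So O9 ends on C1 and C10, and H9 ends on O4. One product, `C[C@@H]1O[C@@H]1c1cccc(C#N)c1`, holds a three-membered ring. The other is `CC(=O)O`. As drawn, from left to right, this step is an epoxidation of an alkene by a peracid (the Prilezhaev reaction).

Now the open questions. How high is the saddle point? Which kind of energy do I quote it in? From which zero do I count it?

I fix my convention now: unless the sentence names something else, read every energy as electronic energy at ωB97M-V/def2-TZVP on geometries from B3LYP-D3(BJ)/def2-SVP in the gas phase and every barrier as measured from the separated molecules. The calculation gives the step a 23.6 kcal/mol barrier at ωB97M-V/def2-TZVP//B3LYP-D3(BJ)/def2-SVP in the gas phase, in electronic energy, above the separated molecules.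

I go through the kinds of energy in turn. Zero-point energy comes next, and I write down a 23.1 kcal/mol barrier at ωB97M-V/def2-TZVP//B3LYP-D3(BJ)/def2-SVP in the gas phase, in electronic energy with zero-point energy, above the separated molecules. Enthalpy brings a 23.2 kcal/mol barrier at ωB97M-V/def2-TZVP//B3LYP-D3(BJ)/def2-SVP in the gas phase, in enthalpy, above the separated molecules. Free energy is the next kind, and here I have a 34.0 kcal/mol barrier at ωB97M-V/def2-TZVP//B3LYP-D3(BJ)/def2-SVP in the gas phase, in free energy (harmonic, 1 atm), above the separated molecules. The treatment of low modes after Grimme gives each vibration an entropy between that of a harmonic oscillator and that of a free rotor, closer to the rotor the softer the vibration, while zero-point energy and enthalpy stay harmonic. With that treatment I get a 35.7 kcal/mol barrier at ωB97M-V/def2-TZVP//B3LYP-D3(BJ)/def2-SVP in the gas phase, in free energy (low modes after Grimme, 1 atm), above the separated molecules. The standard state is the last switch. I take a 32.1 kcal/mol barrier at ωB97M-V/def2-TZVP//B3LYP-D3(BJ)/def2-SVP in the gas phase, in free energy (harmonic, 1 M), above the separated molecules for the harmonic case. For the low-mode case I take a 33.8 kcal/mol barrier at ωB97M-V/def2-TZVP//B3LYP-D3(BJ)/def2-SVP in the gas phase, in free energy (low modes after Grimme, 1 M), above the separated molecules.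

Now the zero. So far I have counted from the separated molecules. The two partners also form a complex, and that minimum is a starting point of its own. From there I read a 29.9 kcal/mol barrier at ωB97M-V/def2-TZVP//B3LYP-D3(BJ)/def2-SVP in the gas phase, in electronic energy, above the complex of the two partners. I stay on that zero for free energy and note a 28.7 kcal/mol barrier at ωB97M-V/def2-TZVP//B3LYP-D3(BJ)/def2-SVP in the gas phase, in free energy (low modes after Grimme, 1 M), above the complex of the two partners. How far apart do the two zeros lie? Counted from the complex of the two partners the barrier in electronic energy at B3LYP-D3(BJ)/def2-SVP in the gas phase is 9.3 kcal/mol higher than counted from the separated molecules. One caution: in a basis of this size each partner borrows the other's basis functions once the two are close, which lowers the complex and the transition state by a few kcal/mol against the separated molecules (basis-set superposition).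

Now I turn to where the step leads. The step has a reaction energy of -54.6 kcal/mol at ωB97M-V/def2-TZVP//B3LYP-D3(BJ)/def2-SVP in the gas phase, in electronic energy, between the minima at the two ends of the path. Its path shows a reaction energy of -53.9 kcal/mol at B3LYP-D3(BJ)/def2-SVP in the gas phase, in electronic energy, between the minima at the two ends of the path.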